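Look at what sits around the reacting atoms in `CO[C:8](=[O:4])[N-:3][N+:2]#[C:9]c1ccccn1>>CO[c:8]1[o:4][c:9](-c2ccccn2)[n:2][n:3]1`. On the left, C9 carries the pyridine ring and is drawn with a triple bond to N2, which bears the plus charge. Its neighbour N3 bears the minus charge and is joined to C8, the carbon of the alkoxycarbonyl group, which holds the carbonyl oxygen O4 by a double bond and a methoxy group as well. On the right both groups are still in place, the pyridine ring on C9 and the methoxy group on C8, and the formal charges are gone.

The step drawn here, read from left to right, is a ring closure of an N-acyl nitrile imine to a 1,3,4-oxadiazole. The ring closes through the carbonyl oxygen of the alkoxycarbonyl group on nitrogen, not through that group's alkoxy oxygen.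

Walk along the chain on the left, from O4 through C8, N3 and N2 to C9: the two atoms at its ends are the ones that meet. One new bond is drawn, C9-O4. The product holds a five-membered ring with two nitrogens, two carbons and one oxygen. The drawing shifts around the new bond as well: C8-O4 drops to a single bond, N2-C9 drops from a triple to a double bond and N3-C8 gains double-bond character. Two things matter to anyone making this ring: the height of the climb and the place of the top.

For the numbers from here on, the level is B3LYP-D3(BJ)/def2-SVP in the gas phase, the energies are given in electronic energy and a barrier is counted from the minimum at the reactant end of the path, unless something else is named. By bond order is meant the Wiberg bond order in the IAO basis, by charge the IAO charge. Along the path the bonds change in one stage.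

Watch C9-O4, the link between the carbon with the pyridine ring and the carbonyl oxygen. 24% into the stretch of the path in which the bonds change, the electronic energy at B3LYP-D3(BJ)/def2-SVP in the gas phase stands at 9.1 kcal/mol above the minimum at the reactant end of the path; C9-O4 is 2.32 Å long (bond order 0.17).

Where does the transition state lie? The transition state lies at 35% of the stretch of the path in which the bonds change. How high is the climb to it? The calculation gives a 9.5 kcal/mol barrier at B3LYP-D3(BJ)/def2-SVP in the gas phase, in electronic energy, above the minimum at the reactant end of the path. Beside that stands a 7.5 kcal/mol barrier at ωB97M-V/def2-TZVP//B3LYP-D3(BJ)/def2-SVP in the gas phase, in electronic energy, above the minimum at the reactant end of the path.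

How far has the forming bond come at that top? Early or late is judged here by the bond order: the forming bond has come 21% of its way at the transition state (early under 40%, late over 60%), which makes it early; the place on the way, in per cent of the stretch, is a second measure. And where along the stretch does C9-O4 reach the middle of its change? C9-O4 reaches half of its change at 61% of the stretch of the path in which the bonds change.

Back to C9-O4, the bond that closes the ring. 97% into the stretch of the path in which the bonds change, the electronic energy at B3LYP-D3(BJ)/def2-SVP in the gas phase stands at 14.3 kcal/mol below the minimum at the reactant end of the path; C9-O4 is 1.48 Å long (bond order 0.95). From the point at 97% of that stretch the energy has 7.8 kcal/mol yet to fall to the minimum at the product end of the path. The step has a -22.1 kcal/mol reaction energy at B3LYP-D3(BJ)/def2-SVP in the gas phase, in electronic energy, between the minima at the two ends of the path. With the geometries unchanged, a better level, ωB97M-V/def2-TZVP, gives this step a reaction energy of -31.2 kcal/mol.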